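Notes to self on one step. The forecaster saw the structures, the bonds that change, the level and the medium; it saw no number of the calculation. The step as drawn: `CCOC(=O)/[CH:7]=[CH:6]\[CH2:8][O:4][C:9]#[N:5]>>CCOC(=O)[C@H:7]([CH:6]=[CH2:8])[N:5]=[C:9]=[O:4]`.

Reading the left side: C7 carries the ethyl ester and is doubly bonded to C6, C6 is joined to the methylene carbon C8, and C8 holds O4, which leads on to C9, and C9 is triply bonded to N5. Reading the right side: N5 is bonded to C7, C6 and C8 make a terminal double bond, and N5, C9 and O4 form a chain with two double bonds. The ester stays on C7 throughout, and the ethyl group stays untouched. In the product C7 is a stereocentre, with N5, C6, the ester carbon and a hydrogen around it. N5-C7 forms and O4-C8 breaks. C6-C7 drops to a single bond, while C8-C6 and C9-O4 each rise to a double bond.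

As drawn, from left to right, this step is a [3,3]-sigmatropic rearrangement of an allylic cyanate or thiocyanate to an isocyanate or isothiocyanate.

Three things to track from here: the two distances, the look of the transition state, and the barrier. From the structures one would expect O4-C8 to be already stretched at the transition state and N5-C7 to be still long. The forecaster reasoned that the leaving oxygen would be stabilized as part of the growing isocyanate. The forecaster judged that the step should be clearly downhill and that the cyanate should need a good deal of reorganization. It concluded that the transition state would be central. The forecaster also expected the ester to lower the barrier somewhat.

Now the calculation. Energies are given in electronic energy at ωB97M-V/def2-TZVP//B3LYP-D3(BJ)/def2-SVP in the gas phase and a barrier is counted from the reactant at its lowest located minimum, unless something else is named. The climb comes out as a 20.4 kcal/mol barrier in electronic energy above the reactant at its lowest located minimum at ωB97M-V/def2-TZVP//B3LYP-D3(BJ)/def2-SVP in the gas phase. The blind forecast of 22.0 kcal/mol for the barrier in electronic energy above the reactant at its lowest located minimum at ωB97M-V/def2-TZVP//B3LYP-D3(BJ)/def2-SVP in the gas phase proved 1.6 kcal/mol too high, which counts as a hit.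

Next, the geometry. The carbon-oxygen bond goes from an O4-C8 distance of 1.48 Å at the reactant end of the path to an O4-C8 distance of 2.05 Å at the transition state. The forecast of 1.95 Å for O4-C8 proved 0.10 Å too short, which counts as a hit. On the nitrogen side, the optimised structure has an N5-C7 distance of 2.39 Å. The forecast of 2.30 Å for N5-C7 proved 0.09 Å too short, which counts as a hit.

Now the electrons. Bond orders are Wiberg bond orders in the IAO basis and charges are IAO charges, at B3LYP-D3(BJ)/def2-SVP. The path runs in one stage. The saddle point shows an N5-C7 bond order of 0.19 at the transition state and an O4-C8 bond order of 0.33. The cyanate part carries a C9-O4 bond order of 1.55 and an N5-C9 bond order of 2.33. The allyl part carries a C8-C6 bond order of 1.40 and a C6-C7 bond order of 1.53. The nitrogen goes from a charge of -0.33 e on N5 at the reactant end of the path to a charge of -0.40 e on N5 at the transition state. The oxygen goes from a charge of -0.29 e on O4 at the reactant end of the path to a charge of -0.36 e on O4 at the transition state. At the receiving carbon the value goes from a charge of -0.16 e on C7 at the reactant end of the path to a charge of -0.06 e on C7 at the transition state.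

Last question: how far have the two bonds come? N5-C7 stands at 19% of its change in bond order, and O4-C8 stands at 61% of its change in bond order. O4-C8 is further along than N5-C7 at the transition state. The calculation also gives a synchronicity of 0.47 at the transition state. The two forming and breaking bonds have made 40% of their change in bond order on average at the transition state. The blind forecast that the transition state would be central does not hold: this is an early transition state.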